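Hydroxyl and isopropyl are the only groups at the reacting atoms of `[CH3:9][OH:6].CC(C)[N:2]=[CH2:7]>>[CH2:9]=[O:6].CC(C)[NH:2][CH3:7]`. As drawn, from left to right, this step is an uncatalysed transfer of two hydrogens from an alcohol to an imine.

What is the alcohol? `[CH3:9][OH:6]` is methanol. C9 carries three hydrogens, one of them H9, and the hydroxyl group, whose oxygen O6 bears H6. The molecule holds no other carbon.

What is the imine? In `[CH2:7]=[N:2]C(C)C` a double bond joins N2 to C7. C7 is a methylene end with two hydrogens and no further group. N2 carries no hydrogen; it bears the isopropyl group through the carbon that holds two methyl groups. None of the atoms of that group is labelled, and none of its bonds changes.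

Which hydrogens change partner? H9 sits on C9 and H6 on O6, so both come from the alcohol. H9-C9 breaks and H9-C7 forms: this hydrogen passes from carbon to carbon. O6-H6 breaks and H6-N2 forms: this one passes from oxygen to nitrogen. Two bonds form and two break, and all four are bonds to hydrogen.

What becomes of the bonds between the heavier atoms? C9-O6 rises to a double bond. C7-N2 drops to a single bond. No bond forms between a heavy atom of the alcohol and a heavy atom of the imine.

What comes out? `[CH2:9]=[O:6]` is formaldehyde, with two hydrogens left on C9. `[CH3:7][NH:2]C(C)C` is a secondary amine, with a new methyl group and the isopropyl group on N2.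

Gas phase, electronic energies, barriers from the separated molecules; the geometries come from B3LYP-D3(BJ)/def2-SVP. The barrier of this step: 23.9 kcal/mol at B3LYP/def2-SVP; 18.3 kcal/mol at B3LYP-D3(BJ)/def2-SVP; the move, -5.6 kcal/mol. The 50 steps of its class computed alike show -6.8 kcal/mol in the median for that change, eight of ten between -8.9 kcal/mol and -5.6 kcal/mol: this step lies at the upper edge of that span. A next step of this class computed alike: its barrier at B3LYP/def2-SVP plus the class's median, give or take 2.1 kcal/mol, is what to expect at B3LYP-D3(BJ)/def2-SVP: it held in eight of ten or more of these steps. This step's own sum, 17.1 kcal/mol, misses its barrier at B3LYP-D3(BJ)/def2-SVP by 1.2 kcal/mol: within the allowance; with nothing added the two barriers lie 5.6 kcal/mol apart; this step is itself among the 50 steps counted. With the geometries unchanged, a better level, ωB97M-V/def2-TZVP, gives this step a barrier of 30.1 kcal/mol.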